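Take the drawing and ask what sits at the reacting atoms: `CO[C:9]([CH:7]=[CH2:1])=[CH2:3].COC(=O)[C:2](F)=[CH2:5]>>COC(=O)[C@@:2]1(F)[CH2:1][CH:7]=[C:9](OC)[CH2:3][CH2:5]1`. As drawn, from left to right, this step is a Diels-Alder reaction.

What do you find on the left? The diene is a chain of four carbons, C1, C7, C9 and C3, with the double bonds C1-C7 and C9-C3 joined through the single bond C7-C9. C1 and C3 are its two methylene ends, C7 carries one hydrogen, and C9 carries a methoxy group. The other molecule has one carbon-carbon double bond, C2-C5. C5 is a methylene end, and C2 carries a fluorine atom and a methyl ester group.

And on the right? You have a single molecule built on a six-membered carbon ring, and C2 is a stereocentre as drawn. Which bonds are new? C1-C2 forms, joining a methylene end of the diene to the carbon with fluorine and ester on it, and C3-C5 forms, joining the two remaining methylene ends. Which bonds are gone? No pair of atoms comes apart. C1-C7, C9-C3 and C2-C5 each drop to a single bond, and C7-C9 rises to a double bond, with the methoxy group on C9.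

A reaction energy is the difference between the separate, relaxed molecules of the two sides; electronic energies in the gas phase are used throughout; both levels are run on one set of geometries, from B3LYP-D3(BJ)/def2-SVP. At M06-2X/def2-TZVP this step's reaction energy is -47.7 kcal/mol; at ωB97M-V/def2-TZVP it is -49.6 kcal/mol: a shift of -1.9 kcal/mol. For this class (4,069 counted steps), the median shift is -2.7 kcal/mol and eight of ten fall between -4.1 kcal/mol and -1.8 kcal/mol; among those counted, this step lies inside that span. For a further step in this class, take 2.7 kcal/mol off its reaction energy at M06-2X/def2-TZVP to estimate the one at ωB97M-V/def2-TZVP, with a margin of 1.4 kcal/mol, that span's farthest reach from its median; it is the shift's spread that the margin measures: how near either level comes to the true value is another matter. Worked on this step, -47.7 kcal/mol less 2.7 kcal/mol makes -50.4 kcal/mol, where ωB97M-V/def2-TZVP gives -49.6 kcal/mol; the difference, 0.8 kcal/mol, is inside the margin.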